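The bonds to be made in `FC(F)(F)c1ccc([N:9]=[N+:5]=[N-:8])cc1.OC[C:2]#[CH:3]>>OC[c:2]1[n:9](-c2ccc(C(F)(F)F)cc2)[n:5][n:8][cH:3]1` are N9-C2 and N8-C3; none breaks, and N5-N8, N5-N9 and C2-C3 stay, each at a reduced order. As drawn, from left to right, this step is a 1,3-dipolar cycloaddition of an azide to an alkyne.

The azide `[N-:8]=[N+:5]=[N:9]c1ccc(C(F)(F)F)cc1` is a benzene ring with two groups on opposite ring carbons: the trifluoromethyl group and a chain of three nitrogens. In that chain N9 is bonded to the ring carbon, N5 is the central atom and carries the formal positive charge, and N8 is the terminal atom and carries the formal negative charge. Two double bonds run along the chain, one on each side of N5. N9 thus bears the aryl group, and N8 is bonded to N5 alone. The alkyne `[CH:3]#[C:2]CO` is a chain of three carbons with a hydroxyl group at one end. C3 is the terminal alkyne carbon and bears one hydrogen; C2 is the internal alkyne carbon and bears the hydroxymethyl group; C2-C3 is the triple bond. As drawn, C2 pairs with N9 and C3 pairs with N8. New in `OC[c:2]1[cH:3][n:8][n:5][n:9]1-c1ccc(C(F)(F)F)cc1` is a five-membered ring of N9, N5, N8, C3 and C2, with three nitrogens and two carbons. N9 now bears the aryl group and C2 the hydroxymethyl group, on neighbouring ring atoms; C3 keeps its hydrogen, and N5 and N8 bear no substituent. The trifluoromethyl group stays on the benzene ring, opposite N9, and the hydroxyl group stays on its methylene carbon.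

Both barriers are electronic energies in the gas phase, counted from the separated molecules, on geometries from B3LYP-D3(BJ)/def2-SVP. At M06-2X/def2-TZVP this step's barrier is 20.2 kcal/mol, at ωB97M-V/def2-TZVP 17.6 kcal/mol: a move by -2.6 kcal/mol. Among the 131 steps of its class computed alike the median move is -2.7 kcal/mol; between -3.2 kcal/mol and -2.3 kcal/mol lie eight of ten: this step lies inside that span. For a next step of this class computed alike: add the class's median to the barrier at M06-2X/def2-TZVP and allow for 0.5 kcal/mol: in eight of ten or more of these steps the sum lay that near the barrier at ωB97M-V/def2-TZVP. This step's own sum, 17.5 kcal/mol, misses its barrier at ωB97M-V/def2-TZVP by 0.1 kcal/mol: within the allowance; with nothing added the two barriers lie 2.6 kcal/mol apart; this step is itself among the 131 steps counted.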